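What could the forecaster see, and what was hidden? It saw the two reactants, `NC[N:2]=[C:5]=O` and `O=[CH2:9]`, the product `NC[NH:2][C:5](=O)[CH:9]=O`, and the list of bonds that change. It saw no energy, no length and no bond order from any calculation.

What do the drawn structures say by themselves? Two molecules become one. C5-C9 forms and N2-H9 forms, while C9-H9 breaks. H9 sits on C9 in the reactant and on N2 in the product. C5 is the central carbon of the isocyanate group, between N2 and an oxygen, and in the product it carries C9 as a new neighbour. N2 bears the aminomethyl group on both sides. The four reacting atoms, C9, H9, N2 and C5, close a ring of four atoms at the transition state.

How high did the forecaster expect the barrier to be? The forecaster reasoned that a four-membered hydrogen transfer is electronically unfavourable. It thought the bond from C9 to H9 to be strong and non-acidic, so that nothing in the aldehyde would prepare it for cleavage. The forecaster argued that the isocyanate would have to bend at C5 to offer both the carbon and the nitrogen. Some help was expected from an electrophilic C5, from a modestly basic N2 and from the oxygen on C9. The aminomethyl group should change little, in the forecaster's view. The forecaster judged that a product lying below the reactants would do little for a transition state of this shape. On balance it expected a high barrier.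

Where did it expect the atoms to stand? The forecaster pictured the hydrogen roughly in the middle between C9 and N2, and it guessed the nitrogen-hydrogen distance from that. The forecaster assumed that the small ring would force C5 and C9 close to each other, so that the carbon-carbon distance should be short for a bond in the making.

What look did it expect for the transition state? The forecaster reasoned that both forming bonds would be partly made and the breaking bond partly broken. It expected a central transition state.

Bond orders (Wiberg, IAO basis) and IAO charges are ours, at B3LYP-D3(BJ)/def2-SVP on the geometries of the RGD1 data set. The saddle point and the energies are that set's own: electronic energies at B3LYP-D3/TZVP in the gas phase, each side as the set optimised it, each molecule on its own. The set assigned the saddle point to this reaction with a trained classifier, and it reports no path followed from it at a DFT level.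

How close are the two carbons at the saddle point? The optimised structure has a C5-C9 distance of 2.12 Å at the transition state. On this carbon-carbon contact, the forecast of 1.90 Å for C5-C9 came out 0.22 Å too short.

Where does the hydrogen sit? The geometry shows an N2-H9 distance of 1.29 Å, beside a C9-H9 distance of 1.47 Å. The forecast of 1.35 Å for N2-H9 came out 0.06 Å too long, which counts as a hit.

What do the bond orders say of the ring? Around H9 the analysis finds an N2-H9 bond order of 0.40 and a C9-H9 bond order of 0.33. Between the two forming bonds, the bond order of C5-C9 at the transition state, 0.29, is smaller than that of N2-H9, 0.40. The bond inside the isocyanate group has an N2-C5 bond order of 1.54 at the transition state.

How far has each bond come? In shares of the whole change, C5-C9 has made 31% of its change in bond order, and N2-H9 has made 45% of its change in bond order. For the breaking bond, C9-H9 has made 64% of its change in bond order. At the transition state, C9-H9 is further along than C5-C9. Over all of them, the three forming and breaking bonds have made 47% of their change in bond order on average at the transition state. As to the look of the saddle point, the blind forecast that the transition state would be central holds: the saddle point is central.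

How do the two sides compare in energy? The data set has a reaction energy of -21.3 kcal/mol. For the way back it has a reverse barrier of 85.8 kcal/mol above the product.

How high is the climb in the forward direction? The calculation finds a 64.6 kcal/mol barrier above the separate reactants. Here the blind forecast of 55.0 kcal/mol for the barrier came out 9.6 kcal/mol too low.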